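The task is to follow the reaction `CC/[CH:4]=[N+:6](/C)[O-:1].C[C:9]#[C:8]C(F)F>>CC[C@H:4]1[N:6](C)[O:1][C:9](C)=[C:8]1C(F)F` along its path, from the reactant end to the product end, and to say how high its barrier is and where its transition state lies.

At the reactant end stand two molecules, `CC/[CH:4]=[N+:6](/C)[O-:1]` and `C[C:9]#[C:8]C(F)F`. As drawn, from left to right, this step is a 1,3-dipolar cycloaddition of a nitrone to an alkyne. In the nitrone, C4 carries an ethyl group and one hydrogen and is double-bonded to N6. N6 carries a methyl group, a formal positive charge and O1, and O1 carries a formal negative charge. In the alkyne, C8 and C9 are joined by a triple bond; C8 carries the difluoromethyl group and C9 a methyl group.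

Two bonds form, C4-C8 and O1-C9. Each partner brings one end to each new bond: C4 and O1 belong to the nitrone, C8 and C9 to the alkyne. O1 ends up on C9, the carbon with the methyl group, and C4 on C8, the carbon with the difluoromethyl group. The product `CC[C@@H:4]1[C:8](C(F)F)=[C:9](C)[O:1][N:6]1C` holds a ring of five atoms, running C4, N6, O1, C9, C8 and back to C4. In that ring C4-N6 drops to a single bond, and C8-C9, a triple bond in the alkyne, is a double bond. N6 keeps its methyl group and no longer carries a formal charge, and O1 carries none either.

What follows is electronic energy at B3LYP-D3(BJ)/def2-SVP in the gas phase, with each barrier counted from the complex of the two partners, wherever nothing else is named. The bond orders are of Wiberg's kind, in the IAO basis. The pairs to watch on the path are C4 with C8 and O1 with C9: 24% into the stretch of the path in which the bonds change, the electronic energy at B3LYP-D3(BJ)/def2-SVP in the gas phase stands at 13.2 kcal/mol above the complex of the two partners; C4-C8 is 2.47 Å long (bond order 0.12), O1-C9 is 2.34 Å long (0.14).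

How high is the barrier? The path has a barrier of 16.2 kcal/mol at B3LYP-D3(BJ)/def2-SVP in the gas phase, in electronic energy, above the complex of the two partners, beside a barrier of 17.4 kcal/mol at ωB97M-V/def2-TZVP//B3LYP-D3(BJ)/def2-SVP in the gas phase, in electronic energy, above the complex of the two partners.

Where does the transition state lie? 43% of the stretch of the path in which the bonds change lies before the transition state. How long are C4-C8 and O1-C9 there? 43% into the stretch of the path in which the bonds change, the electronic energy at B3LYP-D3(BJ)/def2-SVP in the gas phase stands at 16.2 kcal/mol above the complex of the two partners; C4-C8 is 2.23 Å long (bond order 0.30), O1-C9 is 2.12 Å long (0.30). The two forming bonds have made 30% of their change in bond order at the transition state, on average: by that measure (under 40% early, over 60% late) it is early; where it lies on the way, in per cent of the stretch, is another measure. The path runs in one stage.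

The same two pairs, C4 with C8 and O1 with C9, come up again at the next point: 98% into the stretch of the path in which the bonds change, the electronic energy at B3LYP-D3(BJ)/def2-SVP in the gas phase stands at 26.9 kcal/mol below the complex of the two partners; C4-C8 is 1.60 Å long (bond order 0.93), O1-C9 is 1.44 Å long (0.99). From the point at 98% of that stretch the energy has 16.0 kcal/mol yet to fall to the minimum at the product end of the path. The step has a -42.9 kcal/mol reaction energy at B3LYP-D3(BJ)/def2-SVP in the gas phase, in electronic energy, between the minima at the two ends of the path.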